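The step under study: `C[N+:4](=[CH2:7])[CH2-:8].COC[CH:2]=[C:5](C)C>>COC[C@@H:2]1[CH2:7][N:4](C)[CH2:8][C:5]1(C)C`.

At first sight the forecaster reasoned that a dipole with no electron-withdrawing group at either end would be high-lying and very reactive.

As drawn, from left to right, this step is a 1,3-dipolar cycloaddition of an azomethine ylide to an alkene.

Partner A is `[CH2:7]=[N+:4]([CH2-:8])C`, which bears N4, C7 and C8, and partner B is `COC[CH:2]=[C:5](C)C`, which bears C2 and C5.

Reading the drawing before anything else: N4 carries a methyl group and stands between the two methylene carbons C7 and C8. On the other molecule, C2 and C5 share the double bond. C2 carries the methoxymethyl chain and one hydrogen, and C5 carries two methyl groups. C7-C2 forms and C8-C5 forms, so a five-membered ring closes, made of N4, C7, C2, C5 and C8. The drawn double bonds C2-C5 and C7-N4 drop to single bonds, and the product keeps the methyl group on N4 and both methyl groups on C5.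

Back to the forecaster's reasoning. It reasoned that the two methyl groups on C5 would make C8-C5 lag and leave it the longer bond at the transition state. The forecaster reasoned that C5 would become a fully substituted carbon, and it thought that approach to such a carbon would be the harder one. It expected C7-C2 to run ahead at the less substituted C2 and to be the shorter of the two bonds. The forecaster reasoned that two new bonds at the expense of one pi bond and the ylide's delocalized charge should make the step strongly exothermic. It concluded that such a reactive dipole and such a step should give an early transition state, with both forming bonds still long. The forecaster also reasoned that the trisubstituted alkene and the lack of any activating group would raise the barrier above that of a simple terminal alkene.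

Now to the calculation, taking the geometry before any energy. The saddle point has a single imaginary frequency of 270i cm-1. The path has a single stage.

How long are the two new bonds at that point? The optimised structure has C7-C2 at 2.54 Å at the transition state, and the forecast of 2.20 Å for C7-C2 turned out 0.34 Å too short. On the side of the two methyl groups, the structure has C8-C5 at 2.48 Å, and the forecast of 2.45 Å for C8-C5 turned out 0.03 Å too short, which counts as a hit. C8-C5 at the transition state, 2.48 Å, is shorter than C7-C2, 2.54 Å. The forecast that C7-C2 would be the shorter of the two bonds does not hold. The finished ring has C7-C2 at 1.56 Å at the product end of the path and C8-C5 at 1.56 Å.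

How far have the bonds come in electronic terms? For the numbers from here on, charges are IAO charges and bond orders are Wiberg bond orders in the IAO basis, at B3LYP-D3(BJ)/def2-SVP. The new bonds carry a C7-C2 bond order of 0.23 at the transition state and a C8-C5 bond order of 0.24. Among the bonds already present in the partners, the calculation has a C2-C5 bond order of 1.61, a C7-N4 bond order of 1.35 and an N4-C8 bond order of 1.33. C7-C2 stands at 23% of its change in bond order, and C8-C5 stands at 25% of its change in bond order. At the transition state, C8-C5 and C7-C2 are about equally far along. On average the two forming bonds stand at 24% of their change in bond order at the transition state. The blind forecast that the transition state would be early holds: the saddle point is early.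

Next question: where does the charge go? Partner A has given up 0.13 e of charge at the transition state, and partner B has taken up 0.13 e of charge at the transition state. Atom by atom, C7 starts with -0.39 e on C7 at the reactant end of the path and stands at -0.30 e on C7 at the transition state. Its partner end C8 starts with -0.40 e on C8 at the reactant end of the path and stands at -0.30 e on C8 at the transition state. On the alkene carbons, C2 goes from -0.17 e on C2 at the reactant end of the path to -0.19 e on C2 at the transition state, and C5 goes from 0.05 e on C5 at the reactant end of the path to 0.01 e on C5 at the transition state.

The frontier orbitals of the separate molecules belong beside those charges. Partner A has the HOMO of partner A at -4.2 eV at B3LYP-D3(BJ)/def2-SVP and the LUMO of partner A at 0.0 eV at B3LYP-D3(BJ)/def2-SVP. Partner B has the HOMO of partner B at -6.5 eV at B3LYP-D3(BJ)/def2-SVP and the LUMO of partner B at 0.2 eV at B3LYP-D3(BJ)/def2-SVP. The gap from the HOMO of partner B to the LUMO of partner A at B3LYP-D3(BJ)/def2-SVP, 6.5 eV, is larger than the gap from the HOMO of partner A to the LUMO of partner B at B3LYP-D3(BJ)/def2-SVP, 4.4 eV.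

Energies come last in these notes. Unless the sentence names something else, read every energy as electronic energy at ωB97M-V/def2-TZVP on geometries from B3LYP-D3(BJ)/def2-SVP in the gas phase and every barrier as measured from the separated molecules. What does it cost to bend each molecule into its saddle-point shape? The electronic distortion energy of partner A at B3LYP-D3(BJ)/def2-SVP in the gas phase, 5.4 kcal/mol, is smaller than that of partner B, 8.6 kcal/mol. Their contact at the saddle point brings an electronic interaction energy of -17.1 kcal/mol between the two distorted partners at the transition state at B3LYP-D3(BJ)/def2-SVP in the gas phase. Over the whole step, the calculation has a reaction energy of -73.1 kcal/mol between the separate, relaxed molecules of the two sides, in electronic energy at ωB97M-V/def2-TZVP//B3LYP-D3(BJ)/def2-SVP in the gas phase.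

And how high is the saddle point itself? The climb comes out as a barrier of 2.0 kcal/mol above the separated molecules, in electronic energy at ωB97M-V/def2-TZVP//B3LYP-D3(BJ)/def2-SVP in the gas phase. The blind forecast of 13.0 kcal/mol for the barrier in electronic energy above the separated molecules at ωB97M-V/def2-TZVP//B3LYP-D3(BJ)/def2-SVP in the gas phase turned out 11.0 kcal/mol too high.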